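Bonds to track in `N[c:5]1o[cH:1][cH:4][c:7]1N>>N[C:5]12O[CH:1]1[CH:4]=[C:7]2N`: C5-C1, C5-C7, C7-C4 and C1-C4. Steps of two public data sets, computed anew, with the same pattern of forming, breaking and order-changing bonds between the same elements make up its class.

The reactant is a furan with two amino groups on neighbouring ring carbons. Going round its five-membered ring by label: the ring oxygen, C5, C7, C4, C1, and back to the oxygen. C5 is bonded to the oxygen and bears one amino group, C7 bears the other, and C4 and C1 bear one hydrogen each. C1 is the second carbon on the oxygen. As drawn in alternating bonds, C5-C7 and C1-C4 are the double bonds, and C7-C4 is the single bond between them. C5 and C1 are not directly bonded in the furan: they are linked through the oxygen on one side and through C7 and C4 on the other.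

The count for this step: one bond forms, and none breaks. C5-C1 forms across the ring, between the two carbons on the oxygen. C5-C7 drops to a single bond. C1-C4 drops to a single bond as well. C7-C4 rises to a double bond. The ring oxygen stays bonded to both C5 and C1, and the amino groups and hydrogens stay on their carbons.

The product is bicyclic: a three-membered ring of the oxygen, C5 and C1 shares the new C5-C1 bond with a four-membered carbon ring of C5, C1, C4 and C7. C5 now bears the oxygen, an amino group, C1 and C7. C1 bears the oxygen, C5, C4 and a hydrogen. C7-C4 is the one double bond, with an amino group on C7 and a hydrogen on C4.

Geometries from B3LYP-D3(BJ)/def2-SVP; on them electronic energies in the gas phase, barriers from the minimum at the reactant end of the path. -1.7 kcal/mol: by so much this step's barrier moves from M06-2X/def2-TZVP, 90.4 kcal/mol, to ωB97M-V/def2-TZVP, 88.7 kcal/mol. Of its class 59 steps are computed alike: for them that move has a median of -1.2 kcal/mol, and eight of ten lie between -2.1 kcal/mol and -0.6 kcal/mol: this step lies inside that span. The barrier at M06-2X/def2-TZVP with the class's median added came within 0.9 kcal/mol of the barrier at ωB97M-V/def2-TZVP in eight of ten or more of these steps: allow for as much on a next step of the class. On this step itself 90.4 kcal/mol with the median added gives 89.2 kcal/mol, 0.5 kcal/mol from the 88.7 kcal/mol at ωB97M-V/def2-TZVP: within that allowance; with nothing added the two barriers lie 1.7 kcal/mol apart; this step is one of the 59 steps counted.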